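The question: how do the endo and exo paths of this cycloaddition compare in barrier and in the geometry of their transition states?

The diene is `C1CC[C:7](=[CH2:3])[C:4](=[CH2:2])C1`. Its two reacting ends, C2 and C3, are methylene carbons that carry nothing but hydrogen. C2 sits on C4 and C3 sits on C7, and C4 and C7 are bonded directly to one another. These two inner carbons also belong to a ring of six carbons, in which four ring methylene groups lead from C4 back round to C7. So the ring is attached one atom further in from the reacting ends.

The dienophile is `N#C[CH:8]=[CH2:9]`. Its reacting carbons, C8 and C9, are joined by a double bond. C8 carries the cyano group and one hydrogen, and C9 is a plain methylene end.

The change as drawn is `C1CC[C:7](=[CH2:3])[C:4](=[CH2:2])C1.N#C[CH:8]=[CH2:9]>>N#C[C@H:8]1[CH2:3][C:7]2=[C:4](CCCC2)[CH2:2][CH2:9]1`. Two bonds form: C2-C9 and C3-C8. C4-C7 rises to a double bond, C2-C4 drops to a single bond, C7-C3 drops to a single bond, and C9-C8 drops to a single bond. The new ring holds C2, C3, C4, C7, C8 and C9, six atoms in all, and it shares C4-C7 with the old ring of six carbons.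

Both paths make these same bonds, so the fork lies in the endo or exo approach alone, and the reference group for those names is the cyano group on C8. The endo path leads to `N#C[C@@H]1CCC2=C(CCCC2)C1` and the exo path leads to `N#C[C@H]1CCC2=C(CCCC2)C1`. The two drawings are alike apart from the configuration marked at the carbon that bears the cyano group. They are mirror images, and the hand drawn is arbitrary, as each path gives both enantiomers.

The forecaster reasoned that the cyano group could overlap with the diene in the endo arrangement. The forecaster judged that a cyano group would be a weak partner of this kind next to a carbonyl. The forecaster expected that the ring hydrogens would stay remote from the slim rod of the cyano group. The forecaster argued that the chosen methods would reward the compact endo arrangement with some extra attraction between the cyano group and the diene carbons. The forecaster expected that the endo path would have the lower barrier, and it guessed a figure for the gap between the two barriers.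

Unless the sentence names something else, read every energy as electronic energy at M06-2X/def2-TZVP on geometries from B3LYP-D3(BJ)/def2-SVP in the gas phase and every barrier as measured from the separated molecules.

On the two barriers, the blind forecast that the endo path would have the lower barrier holds: the barrier in electronic energy above the separated molecules at M06-2X/def2-TZVP//B3LYP-D3(BJ)/def2-SVP in the gas phase on the exo path, 17.0 kcal/mol, is higher than that on the endo path, 15.8 kcal/mol.

The blind forecast of 1.2 kcal/mol for the gap by which the endo path would lie below the other, both barriers taken in electronic energy above the separated molecules at M06-2X/def2-TZVP//B3LYP-D3(BJ)/def2-SVP in the gas phase, came out exactly right, which counts as a hit.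

The endo path is favoured over the exo path, of the paths computed: the barrier in electronic energy above the separated molecules at M06-2X/def2-TZVP//B3LYP-D3(BJ)/def2-SVP in the gas phase of the exo path lies 1.2 kcal/mol above that of the endo path.

Now the geometry. The distances to read at each saddle point are those of the two forming bonds, C2-C9 and C3-C8. C3-C8 at the endo transition state, 2.47 Å, is longer than C2-C9, 2.13 Å, and C3-C8 at the exo transition state, 2.47 Å, is longer than C2-C9, 2.14 Å.

By bond order is meant the Wiberg bond order in the IAO basis, at B3LYP-D3(BJ)/def2-SVP.

Set side by side, the two paths are about the same in the C2-C9 distance, the C3-C8 distance, the share of its change in bond order that C2-C9 has made and the share of its change in bond order that C3-C8 has made, all at the transition state. As for the position of the saddle point along each path, the transition state is early in both paths.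

Beyond the transition states stand the two products, and for them the reaction energy in electronic energy between the separate, relaxed molecules of the two sides at M06-2X/def2-TZVP//B3LYP-D3(BJ)/def2-SVP in the gas phase on the endo path, -49.3 kcal/mol, and that on the exo path, -49.4 kcal/mol, are about the same. The small gap between these enantiomers can only come from the conformers computed.

Finally, for the geometry's own level, the barrier in electronic energy above the separated molecules at B3LYP-D3(BJ)/def2-SVP in the gas phase on the exo path, 10.8 kcal/mol, is higher than that on the endo path, 9.0 kcal/mol.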